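A: Start from the drawing. The reactant `CC1(C)[N:5](C)[C@@H:9]1C` is a ring of three atoms, two carbons and a nitrogen. C9 carries H9, and N5 sits right beside C9. In the product `CC1(C)[NH+:5](C)[C-:9]1C` that hydrogen stands on nitrogen. N5-H9 forms and C9-H9 breaks. Nothing else in the skeleton is redrawn. Which other reactions change the same two bonds?

B: Before we borrow from them, let me read the charges. The product is drawn with a positive N5 and a negative C9, side by side in the ring. The reactant is drawn neutral. And the hydrogen moves between neighbours, so the reacting atoms N5, C9 and H9 close a ring of three atoms at the transition state.

A: Agreed. Now to the relatives and what binds them.

B: Gladly.

The class is defined by the bonds that form and break (N5-H9 forms, and C9-H9 breaks), by one reactant molecule and by the data set of Grambow, Pattanaik and Green, computed anew at B3LYP-D3(BJ)/def2-SVP; nothing else is shared by rule.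

The numbers of the class are counted over 52 of the reactions of this class from the data set of Grambow, Pattanaik and Green that we have computed anew, drawn by lot, each with a path of our own that joins its two ends.

A: That tells us what we may carry over and where we must stop. What is drawn on our own molecule stays with this reaction. We need a convention for the energies next.

B: Here it is: the level is ωB97M-V/def2-TZVP//B3LYP-D3(BJ)/def2-SVP in the gas phase and the energies are given in electronic energy, unless something else is named; a barrier is counted from the minimum at the reactant end of the path.

A: How good is such a borrowed number, tested on the card's own reactions?

B: The test yields a mean absolute error of 8.9 kcal/mol for the card's own estimate of the barrier in electronic energy (the median of the other members), each member left out in turn.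

A: Then the anchor itself. Where does the middle of the distribution lie?

B: The counted reactions show a median barrier of the class of 75.6 kcal/mol in electronic energy above the minimum at the reactant end of the path. Toward the bottom of the spread stands a 10th-percentile barrier of the class of 64.9 kcal/mol.

A: And what do these hydrogen shifts cost from end to end?

B: The same count has a median reaction energy of the class of 51.0 kcal/mol in electronic energy.

A: Now our own case, with its entry taken out of the count. How did the borrowed value do?

B: For the barrier, the class card's estimate of 75.3 kcal/mol for the barrier in electronic energy above the minimum at the reactant end of the path at ωB97M-V/def2-TZVP//B3LYP-D3(BJ)/def2-SVP in the gas phase, made without this reaction, came out 1.9 kcal/mol too low.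

A: Give me the computed energies of this reaction in full.

B: The path over the saddle point has a barrier of 77.2 kcal/mol in electronic energy above the minimum at the reactant end of the path at ωB97M-V/def2-TZVP//B3LYP-D3(BJ)/def2-SVP in the gas phase. From one minimum to the other the calculation finds a reaction energy of 50.0 kcal/mol in electronic energy between the minima at the two ends of the path at ωB97M-V/def2-TZVP//B3LYP-D3(BJ)/def2-SVP in the gas phase.

A: Where along the path does the saddle point stand?

B: By the calculation's own placement, the transition state is central.

A: On to the geometry. How long are the two changing bonds across the class?

B: For the breaking bond there is a median C9-H9 length of 1.39 Å at the transition states of the class, with a 90th-percentile C9-H9 length of 1.57 Å. For the forming bond the count supplies a 10th-percentile N5-H9 length of 1.12 Å.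

A: And the card's values for our two bonds?

B: For the new bond, the class card's estimate of 1.18 Å for N5-H9 at the transition state, made without this reaction, came out 0.02 Å too short. For the old one, the class card's estimate of 1.39 Å for C9-H9 at the transition state, made without this reaction, came out 0.02 Å too long.

A: What does the optimised saddle point itself have?

B: It has lengths of 1.20 Å for N5-H9 and 1.37 Å for C9-H9 at the transition state.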